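The bromo member: `O=[c:7]1[o:8][n:4][c:3](-[c:9]2ccccc2Br)[o:1]1>>O=[C:7]=[O:8].Brc1cccc[c:9]1[N:4]=[C:3]=[O:1]`

The benzyl member: `O=[c:7]1[o:8][n:4][c:3](-[c:9]2ccccc2Cc2ccccc2)[o:1]1>>O=[C:7]=[O:8].c1ccc(Cc2cccc[c:9]2[N:4]=[C:3]=[O:1])cc1`

Taken from left to right as drawn, each of the two reactions is a loss of carbon dioxide from a dioxazolone to an isocyanate (the Lossen type).

Both reactions have the same core: a five-membered ring of C7, O8, N4, C3 and O1, with a carbonyl oxygen on C7 and a benzene ring attached to C3 through C9. On the left-hand side of each reaction this dioxazolone stands as a single molecule. On the right-hand side stand two molecules: carbon dioxide, made up of C7, O8 and the carbonyl oxygen, and an isocyanate, in which C9 carries N4, N4 is joined to C3, and C3 is joined to O1. The right-hand side has one new bond between atoms that were unconnected: C9-N4 forms. Three bonds are gone: C9-C3 breaks, N4-O8 breaks and C7-O1 breaks. C3-O1 rises to a double bond in the isocyanate, and O8-C7 rises to a double bond in the carbon dioxide. The one group that is changed stands on the benzene ring: the bromo member carries a bromine atom, and the benzyl member carries a benzyl group, a methylene carbon bearing a second benzene ring. In each member that group sits on the ring carbon next to C9. On the left-hand side this places it next to the atom bonded to C3, and on the right-hand side next to the atom bonded to N4.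

One definition serves both members: right-hand side less left-hand side, taken between the separate, relaxed molecules of the two sides; lower means further towards the negative; at 1.0 kcal/mol or less apart, two reaction energies are too close to call; the four numbers rest on the structures optimised at B3LYP-D3(BJ)/def2-SVP; the four reaction energies are electronic energies, computed for the gas phase.

For the reaction energy at B3LYP-D3(BJ)/def2-SVP the calculation returns -46.3 kcal/mol for the bromo member and -42.9 kcal/mol for the benzyl member: the bromo member is lower in reaction energy by 3.4 kcal/mol.

The reaction energies at B3LYP-D3(BJ)/def2-TZVP are -50.1 kcal/mol (the bromo member) and -46.5 kcal/mol (the benzyl member); the difference comes to 3.6 kcal/mol, and the lower value belongs to the bromo member.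

The difference, the benzyl member's reaction energy less the bromo member's, is itself a reaction energy: that of a formal exchange, the benzyl member's reaction run forwards and the bromo member's run backwards.

Putting B3LYP-D3(BJ)/def2-TZVP in place of B3LYP-D3(BJ)/def2-SVP shifts the bromo member's reaction energy by -3.8 kcal/mol and the benzyl member's by -3.6 kcal/mol; that takes the difference from +3.4 kcal/mol to +3.6 kcal/mol: a change of 0.2 kcal/mol.

For this class the count runs over 269 pairs, which draw on 190 reactions: the median shift of a reaction energy is 3.8 kcal/mol in size, the median change of a difference 0.1 kcal/mol; eight in ten differences change by 0.3 kcal/mol or less; ranking is possible at B3LYP-D3(BJ)/def2-SVP for 104 pairs: at B3LYP-D3(BJ)/def2-TZVP the ranking comes out the same in 101, opposite in none, too close to call in 3; the pairs counted for the class include this pair.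

On a further pair from this class, take the difference as it stands at B3LYP-D3(BJ)/def2-SVP and use that value at B3LYP-D3(BJ)/def2-TZVP: eight pairs out of ten stay within 0.3 kcal/mol; of the 104 ranked pairs the ranking survives in 101; a difference changes by 0.1 kcal/mol in the median, a reaction energy on its own shifts by 3.8 kcal/mol: at least twice as much; the 0.3 kcal/mol reflects how the differences scatter, not how accurate either level is.

Carried over unchanged, this pair's difference would be off by 0.2 kcal/mol, within the 0.3 kcal/mol allowed; the ranking is the same both times: the bromo member lies lower at B3LYP-D3(BJ)/def2-SVP and at B3LYP-D3(BJ)/def2-TZVP.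

How often such an estimate holds was counted on some computed cases of the class; for further cases it may hold less often.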